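Start with the bonds, which carry their labels in the drawing: `CN(C)C(=O)[C@:6]1(C)[CH2:4][O:5][C:9]1=O>>CN(C)C(=O)[C:6](C)=[C:9]=O.[CH2:4]=[O:5]`. C6-C4 breaks. O5-C9 breaks. C6-C9 rises to a double bond, and C4-O5 rises to a double bond. Those are the four bonds a synthetic chemist has to keep an eye on, and they involve four atoms: C4, O5, C6 and C9. The step drawn here, read from left to right, is a [2+2] cycloreversion of a beta-lactone to a ketene and a carbonyl compound.

Now take the molecules one at a time. The starting material is `CN(C)C(=O)[C@:6]1(C)[CH2:4][O:5][C:9]1=O`. Its lactone is a four-membered ring of three carbons and one oxygen. Walk round that ring by the labels. C4 is a methylene carbon, bound to C6 and O5, and it carries two hydrogens. O5 is the ring oxygen, with C4 on one side and the carbonyl carbon C9 on the other. C9 carries the carbonyl oxygen of the lactone and is bound to C6, which closes the ring. C6 has four carbon neighbours: C4, C9, a methyl group and the carbonyl carbon of a dimethylamide group. It is also drawn as a stereocentre. So both carbon groups on the ring stand on C6, and the amide carbonyl sits right next to that reacting atom.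

C6-C4 and O5-C9 share no atom. Cutting both splits the ring into two pieces of two atoms each, so one molecule goes in and two come out. The first fragment holds C6 and C9 and becomes `C[C:6](=[C:9]=O)C(=O)N(C)C`, the ketene. In it, C6 has three neighbours: the methyl group, the dimethylamide group and C9. The stereocentre drawn at C6 is gone, and C9 still carries its oxygen. The second fragment holds C4 and O5 and becomes `C=O`, which is formaldehyde. The methyl group and the dimethylamide group keep all their own bonds, so they ride along on C6 into the ketene.

Counted from the minimum at the reactant end of the path, the energies are electronic, at B3LYP-D3(BJ)/def2-SVP in the gas phase; how far a bond has come is measured by the share made of its change in Wiberg bond order from end to end of the path. The step has a barrier of 57.9 kcal/mol and a reaction energy of +27.8 kcal/mol. The saddle point in numbers: C6-C4 2.31 Å (bond order 0.30) and O5-C9 1.83 Å (bond order 0.40). At the saddle point the two breaking bonds have come 67% of their way on the mean; its class, 143 steps computed alike, has a median of 62%, with eight of ten from 55% to 68%: this step lies at the upper edge of that span, within a point of its end. Halved at the median of their reaction energies, +25.4 kcal/mol, these steps show a median of 57% at the saddle points of the less uphill half and of 65% in the other half: in this class the bonds have come less far at the saddle points of the less uphill steps; this step is of the more uphill half. Three classes computed alike, in the order of their median reaction energies, each with that median and with the median of how far the bonds have come at its saddle points: 410 steps of the kind a 1,3-dipolar cycloaddition of a nitrile sulfide to an alkene: -33.6 kcal/mol, 27%; 657 steps of the kind a 1,3-dipolar cycloaddition of a diazo compound to an alkene: -23.3 kcal/mol, 34%; this step's own class, 143 steps: +25.4 kcal/mol, 62%. In this step's class the bonds have come within 7 points of the class's median in eight of ten or more of the steps: so much to allow for on a next step of the class; less far the less uphill that next step is. At the more reliable ωB97M-V/def2-TZVP the median reaction energy for the 1,3-dipolar cycloaddition of a nitrile sulfide to an alkene would be about -44 kcal/mol in place of -33.6 kcal/mol. At ωB97M-V/def2-TZVP the median reaction energy for the 1,3-dipolar cycloaddition of a diazo compound to an alkene would be about -31 kcal/mol in place of -23.3 kcal/mol.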